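Which bonds have to be made and broken, and between which labelled atoms, in `CC(=O)c1ccc([C:8]2=[CH:9][CH2:5][S:2](=O)(=O)[CH2:6]2)cc1>>CC(=O)c1ccc([C:8]([CH:9]=[CH2:5])=[CH2:6])cc1.O=[S:2]=O`?

As drawn, from left to right, this step is a cheletropic loss of sulfur dioxide from a 3-sulfolene to a diene.

Two bonds break, C5-S2 and C6-S2, and both of them belong to S2. No two atoms that stand apart in the reactant become bonded. The remaining changes lie in the carbon chain: three carbon-carbon bonds change their order, C5-C9, C8-C6 and C9-C8.

What does the reactant hold at these atoms? It is a five-membered ring of C8, C9, C5, S2 and C6, with a double bond between C8 and C9. S2 is the sulfur of a sulfone: it bears two oxygens and the two ring carbons C5 and C6. C5 and C6 are both methylene carbons, each bearing two hydrogens.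

Are the two carbon-sulfur bonds alike? As drawn, they differ in their neighbours. C5 is attached to C9, the alkene carbon that bears one hydrogen. C6 is attached to C8, the alkene carbon that bears no hydrogen and carries a benzene ring, with an acetyl group at the para position of that ring.

What is new in the products? C5-C9 rises to a double bond, C8-C6 rises to a double bond, and C9-C8 drops to a single bond. The ring is gone: C5 and C6 are now the two methylene ends of an open diene. S2 leaves with its two oxygens as sulfur dioxide. The benzene ring with its acetyl group stays bonded to C8.

On geometries from B3LYP-D3(BJ)/def2-SVP throughout: electronic energies in the gas phase, with barriers from the reactant at its lowest located minimum. From B3LYP-D3(BJ)/def2-SVP to ωB97M-V/def2-TZVP this step's barrier goes from 20.1 kcal/mol to 33.6 kcal/mol: by +13.5 kcal/mol. That move has a median of +14.2 kcal/mol in its class (477 steps computed alike) and runs from +13.2 kcal/mol to +15.4 kcal/mol in eight of ten: this step lies inside that span. The barrier at B3LYP-D3(BJ)/def2-SVP with the class's median added came within 1.2 kcal/mol of the barrier at ωB97M-V/def2-TZVP in eight of ten or more of these steps: allow for as much on a next step of the class. This step's own sum, 34.3 kcal/mol, misses its barrier at ωB97M-V/def2-TZVP by 0.7 kcal/mol: within the allowance.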